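`N#C[C:3]1=[CH:8][CH:1]=[CH:4]C1.CC[CH:9]=[S:7]`

Student: When people quote the barrier of a step like this one, which number do they mean?

Tutor: Start with the ring of six atoms in which the bonds change, C3, C8, C1, C4, S7 and C9, and read them off the step as drawn: `N#C[C:3]1=[CH:8][CH:1]=[CH:4]C1.CC[CH:9]=[S:7]>>CC[C@@H:9]1[C@:3]2(C#N)C[C@@H:4]([CH:1]=[CH:8]2)[S:7]1`. The step drawn here, read from left to right, is a hetero-Diels-Alder reaction of a diene with a thiocarbonyl compound. The five-membered carbon ring carries the cyano group on C3, and its double bonds are C3-C8 and C1-C4. The partner has C9 doubly bonded to S7, with an ethyl group on C9. Two bonds form, C3-C9 and C4-S7. C8-C1 rises to a double bond, while C3-C8, C1-C4 and C9-S7 each drop to a single bond. The transition state on this path is the exo one, with ethyl as the reference group.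

Two questions are open. How high does the saddle point stand above the two separate molecules? And does one saddle point carry one number, or several? To answer, a convention comes first: unless something else is named, an energy here is an electronic energy at ωB97M-V/def2-TZVP on geometries from B3LYP-D3(BJ)/def2-SVP in the gas phase and a barrier is counted from the separated molecules. In the calculation, the step has a barrier of 7.7 kcal/mol above the separated molecules, in electronic energy at ωB97M-V/def2-TZVP//B3LYP-D3(BJ)/def2-SVP in the gas phase.

Now hold the geometries fixed and change only the method. With the saddle point and the minima on both sides kept as optimised at B3LYP-D3(BJ)/def2-SVP, the barrier in electronic energy above the separated molecules in the gas phase comes to 2.8 kcal/mol at B3LYP-D3(BJ)/def2-SVP, 3.1 kcal/mol at PBE0-D3(BJ)/def2-TZVP, 9.3 kcal/mol at ωB97X-D/6-311+G(d,p) and 7.7 kcal/mol at ωB97M-V/def2-TZVP. Each of these can also be read against the method that supplied the geometries. On the first comparison, with B3LYP-D3(BJ)/def2-SVP as the reference, PBE0-D3(BJ)/def2-TZVP//B3LYP-D3(BJ)/def2-SVP moves the barrier, counted from the separated molecules, by no more than 0.3 kcal/mol, in electronic energy in the gas phase: the two values count as about the same. On the second comparison, with B3LYP-D3(BJ)/def2-SVP as the reference, ωB97X-D/6-311+G(d,p)//B3LYP-D3(BJ)/def2-SVP gives a barrier, counted from the separated molecules, that is 6.5 kcal/mol higher, in electronic energy in the gas phase.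

Where does the step lead? The path ends with a reaction energy that comes to -17.5 kcal/mol between the minima at the two ends of the path, in electronic energy at B3LYP-D3(BJ)/def2-SVP in the gas phase. The calculation also gives a reaction energy that comes to -24.4 kcal/mol between the minima at the two ends of the path, in electronic energy at ωB97M-V/def2-TZVP//B3LYP-D3(BJ)/def2-SVP in the gas phase.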